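Question: for the shift of the vinyl group in `[H]/N=[C:4]([CH:6]=C)/[N:8]=[N:7]/C` from carbon to nitrogen, which gives `[H]/N=[C-]/[N+](C=C)=N/C`, follow the changing bonds along the computed path and state where the transition state lies and how high the barrier is.

Answer. One bond is made and one is given up: C6-N8 forms, and C4-C6 breaks. The labelled reaction is `[H]/N=[C:4](/[N:8]=[N:7]/C)[CH:6]=C>>[H]/N=[C-:4]/[N+:8](=[N:7]/C)[CH:6]=C`. In the reactant, C4 is the imine carbon. It carries three neighbours: the nitrogen with the hydrogen, the azo nitrogen N8, and the vinyl carbon C6. N8 is doubly bonded to N7, and N7 carries the methyl group. In the product, C6 is attached to N8. As drawn, N8 then has a formal positive charge and C4, left with two neighbours, a formal negative charge. C6 moves from C4 to the atom next to it, while C4 and N8 stay bonded to each other throughout.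

Three questions are open. Where do C6, N8 and C4 stand at the two ends of the stretch in which the bonds change? Where on that stretch is the transition state? How high is the barrier?

Two conventions come before any number. For the bonds, the bond orders are of Wiberg's kind, in the IAO basis and the charges are IAO charges. For the energies, barriers are counted from the minimum at the reactant end of the path; unless something else is named they are given in electronic energy, in the gas phase, at B3LYP-D3(BJ)/def2-SVP.

The place to look at the start of the stretch is the vinyl carbon C6, its distance to N8 and its distance to C4. In the calculation, 1% into the stretch of the path in which the bonds change, the electronic energy at B3LYP-D3(BJ)/def2-SVP in the gas phase stands at 15.9 kcal/mol above the minimum at the reactant end of the path; C6-N8 is 2.30 Å long (bond order 0.02), C4-C6 is 1.51 Å long (0.97).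

The next thing to ask is how the change is spread over the path. On this, along the path the bonds change in one stage. Each of the two bonds has its own midpoint. For the new bond, C6-N8 reaches half of its change at 51% of the stretch of the path in which the bonds change. For the old bond, C4-C6 reaches half of its change at 58% of that stretch.

Now the top of the profile. According to the computed path, the transition state lies at 62% of that stretch. To place this, judged by how far the bond changes have come, the transition state is late.

The height of that top is the barrier of the step. The path itself gives a barrier of 70.8 kcal/mol in electronic energy above the minimum at the reactant end of the path at B3LYP-D3(BJ)/def2-SVP in the gas phase. A single-point energy on the same geometries gives a barrier of 79.7 kcal/mol in electronic energy above the minimum at the reactant end of the path at ωB97M-V/def2-TZVP//B3LYP-D3(BJ)/def2-SVP in the gas phase.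

What remains is the product side of the saddle point. The atoms to watch are again C6 and its two partners, N8 on one side and C4 on the other, and the energy that goes with their positions. Beyond the top, 75% into the stretch of the path in which the bonds change, the electronic energy at B3LYP-D3(BJ)/def2-SVP in the gas phase stands at 65.2 kcal/mol above the minimum at the reactant end of the path; C6-N8 is 1.51 Å long (bond order 0.87), C4-C6 is 2.05 Å long (0.14).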